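How high is the barrier for this step, `[CH2:9]1C(COc2ccc(cc2)C#Cc2ccc(cc2)CN2CCN(CC2)C)(C(=O)NO)CCOC1.[O:6][N:2]1C(=O)c2c(C1=O)cccc2>>C(N1CCN(CC1)C)c1ccc(cc1)C#Cc1ccc(cc1)OC[C@]1([CH:9]COCC1)C(=O)NO.[OH:6][N:2]1C(=O)c2c(C1=O)cccc2`, and what does its transition state look like?

Look at the reacting atoms as drawn. The substrate holds a six-membered ring with one ring oxygen. C9 carries H9 in that ring. One neighbour of C9 is the quaternary ring carbon bearing the hydroxamic acid group, and the other is a ring methylene bonded to the ring oxygen. On the partner, O6 sits on N2, and N2 lies between the two carbonyl groups of the imide ring. C9-H9 has to break and H9-O6 has to form. N2-O6 is drawn single on both sides, and it is worth watching too.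

Read left to right, the step is a hydrogen atom transfer to the phthalimide N-oxyl radical.

Now see what a forecaster made of these structures. The forecaster had the drawings, the changing bonds, the method and what was asked, but no number. The forecaster reasoned that C9 lies one carbon removed from the ring oxygen and gets no lone-pair stabilisation. It thought that the ring oxygen withdraws electron density through the sigma framework and slightly disfavours a polar transition state. The forecaster judged the new oxygen-hydrogen bond weaker than the carbon-hydrogen bond lost, so the step should be clearly endothermic. An endothermic transfer should have a late transition state, with the hydrogen closer to oxygen than to carbon. The barrier should combine the electronic cost of abstraction at an unactivated secondary position with an entropic penalty and that inductive deactivation.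

Now the geometry. The computation returns C9-H9 of length 1.09 Å at the reactant end beside N2-O6 at 1.26 Å at the reactant end. Next comes H9-O6 at 1.18 Å and C9-H9 at 1.37 Å at the transition state, beside N2-O6 of length 1.33 Å in the transition structure. The forecast of 1.18 Å for H9-O6 turned out right to the printed digit. On the carbon side, the forecast of 1.33 Å for C9-H9 turned out 0.04 Å too short. Among the products stand H9-O6 measuring 0.97 Å in the path's last minimum and N2-O6 measuring 1.37 Å at the product end.

That leaves the energies. For these, the measure is gas-phase free energy (1 atm, 298 K, Grimme's treatment of low modes), from the two partners' complex. OrbMol v2 (a neural network potential) supplied both energies and geometries. The potential approximates ωB97M-V/def2-TZVPD. A small network taught on like steps at the potential's target DFT level adjusted the electronic energies and left the geometries unchanged. The calculation puts this step at a 26.1 kcal/mol barrier. The blind forecast of 21.0 kcal/mol for the barrier turned out 5.1 kcal/mol too low. And where do the products stand? This step carries an energy change of 17.1 kcal/mol between the minima at either end, the products lying together as one complex. One arrangement and conformer of the partners was followed, and a lower one is not ruled out. The correction enters the electronic energy only, and the thermal terms are the potential's own.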